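Which bonds have to be made and broken in `C/[C:8](=[N:5]\C1OCCO1)[O:2][c:1]1ccccc1>>C[C:8]([N:5](C1OCCO1)[c:1]1ccccc1)=[O:2]`?

The step drawn here, read from left to right, is a Chapman rearrangement.

C1-N5 forms and C1-O2 breaks. C1 is the phenyl ring carbon that starts out attached to O2, and it passes from O2 to N5, taking the whole six-membered ring with it. O2 and N5 are both attached to C8, so the atom that migrates ends up on the other neighbour of that carbon.

What happens at C8 itself? In the starting imidate, C8 is joined to O2 by a single bond and to N5 by a double bond. O2-C8 rises to a double bond, and C8-N5 drops to a single bond. The product is an amide, with O2 as its carbonyl oxygen.

What else sits at the reacting atoms? C8 carries a methyl group on both sides of the arrow. N5 carries a carbon of a five-membered dioxolane ring, made up of three carbons and two oxygens. That ring carbon stands between the two ring oxygens and bears one hydrogen.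

What surrounds N5 in the product? Its three neighbours are all carbons: C8, C1 and the dioxolane ring carbon. N5 bears no hydrogen on either side of the arrow. The phenyl ring has no substituent apart from its bond at C1.

A solvent model enters by single points alone, on the geometries optimised in the gas phase; each barrier stands above the reactant at its lowest located minimum; the barriers told here are electronic energies, all at B3LYP-D3(BJ)/def2-SVP. This step's barrier is 41.3 kcal/mol in the gas phase and 40.5 kcal/mol in a conductor-like polarizable continuum model of toluene; that makes a shift of -0.8 kcal/mol. Taking the 151 counted steps of the class together, a median shift of -1.1 kcal/mol is found, and a span of -1.9 kcal/mol to -0.6 kcal/mol for eight of ten; this step, itself counted, lies within that span. For a further step that belongs to this class, the estimate of the barrier in the conductor-like model of toluene is the value in the gas phase less 1.1 kcal/mol; the margin on that is 0.8 kcal/mol (so far does the span reach from its median); the margin speaks of the shift alone and leaves open whether the continuum model is right; at 0.8 kcal/mol the margin is over half of the median's 1.1 kcal/mol: the rule says which way the barrier shifts rather than how far. Worked through for this step, 41.3 kcal/mol less 1.1 kcal/mol equals 40.2 kcal/mol, while the conductor-like model of toluene gives 40.5 kcal/mol; the two lie 0.3 kcal/mol apart, inside the margin; had nothing been taken off, 0.8 kcal/mol would lie between the two.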